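Exam question: follow the step `CC(=O)[CH:3]=[N+:2]=[N-:8].FC(F)[C:1]#[CH:5]>>CC(=O)[C@H:3]1[N:2]=[N:8][C:1](C(F)F)=[CH:5]1` along its path and say where its transition state lies and how high its barrier is.

The ring of atoms in which the bonds change has five members: C3, N2, N8, C1 and C5. Three of them come from `CC(=O)[CH:3]=[N+:2]=[N-:8]`, where C3 carries the acetyl group and one hydrogen, N2 is the central nitrogen with a formal positive charge, and N8 is the terminal nitrogen with a formal negative charge. The other two come from `[CH:5]#[C:1]C(F)F`, where C1 carries the difluoromethyl group and C5 carries the terminal hydrogen. As drawn, from left to right, this step is a 1,3-dipolar cycloaddition of a diazo compound to an alkyne.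

Comparing the two sides of the arrow, C3 binds C5 and N8 binds C1, so the chain of C3, N2 and N8 closes onto C5 and C1 and a five-membered ring results. Two bonds form, C3-C5 and N8-C1. C3-N2 drops to a single bond. C5-C1, drawn triple in the alkyne, is drawn double in the ring. In the drawn ring N2 and N8 carry no formal charge, and the acetyl and difluoromethyl groups keep their own bonds as drawn.

The setting, unless another is named: electronic energy, B3LYP-D3(BJ)/def2-SVP, the gas phase; a barrier is measured from the complex of the two partners. The bond orders are of Wiberg's kind, in the IAO basis and the charges are IAO charges.

The atoms to watch along the path are C3 and C5, and N8 and C1. 3% of the way along the stretch of the path in which the bonds change the electronic energy at B3LYP-D3(BJ)/def2-SVP in the gas phase lies 10.6 kcal/mol above the complex of the two partners; C3-C5 measures 2.55 Å (bond order 0.07), N8-C1 measures 2.58 Å (0.06).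

Where on this stretch does the transition state lie? The transition state lies at 33% of the stretch of the path in which the bonds change. How high is the barrier at that point? The calculation puts the climb at an 18.3 kcal/mol barrier in electronic energy above the complex of the two partners at B3LYP-D3(BJ)/def2-SVP in the gas phase. Right beside it stands a 19.4 kcal/mol barrier in electronic energy above the complex of the two partners at ωB97M-V/def2-TZVP//B3LYP-D3(BJ)/def2-SVP in the gas phase. Is this transition state early or late? Early or late is judged here by the bond orders: on average the two forming bonds have come 28% of their way at the transition state (early under 40%, late over 60%), which makes it early; the place on the way, in per cent of the stretch, is a second measure. In this transition state the reacting atoms form a ring of five atoms, and the non-reacting carbonyl group on C3 is s-trans: its oxygen lies on the side of its bond to C3 away from the double bond C3-N2. The path runs in one stage.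

Back to C3 and C5, and to N8 and C1, on the product side of the transition state. 98% of the way along the stretch of the path in which the bonds change the electronic energy at B3LYP-D3(BJ)/def2-SVP in the gas phase lies 32.0 kcal/mol below the complex of the two partners; C3-C5 measures 1.52 Å (bond order 1.00), N8-C1 measures 1.55 Å (0.99). The path goes on beyond the point at 98% of that stretch: the energy there is still 11.0 kcal/mol above the minimum at the product end of the path. The step has a -43.0 kcal/mol reaction energy in electronic energy between the minima at the two ends of the path at B3LYP-D3(BJ)/def2-SVP in the gas phase.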